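`C/[CH:8]=[CH:6]/[CH:2]=[CH:1]/C#N.FC(F)(F)[CH:3]=[O:9]>>C[C@H:8]1[CH:6]=[CH:2][C@@H:1](C#N)[O:9][C@H:3]1C(F)(F)F`

`C/[CH:8]=[CH:6]/[CH:2]=[CH:1]/C#N.C[CH:3]=[O:9]>>C[C@@H:8]1[CH:6]=[CH:2][C@H:1](C#N)[O:9][C@@H:3]1C`

The two reactions shown share their class: either one, taken from left to right as drawn, is a hetero-Diels-Alder reaction of a diene with a heterodienophile.

One swap separates the two drawings: the group on C3 is trifluoromethyl in the trifluoromethyl member and methyl in the methyl member. Everything else in these notes goes for both members. Left-hand side: two separate molecules. One is the open-chain diene, with its double bonds at C8-C6 and C2-C1 and a cyano group on C1. The other is an aldehyde, with C3 double-bonded to O9. Right-hand side: one molecule, built around a six-membered ring of C8, C6, C2, C1, O9 and C3, with the oxygen as the ring's one heteroatom. New on the right: C8-C3 and C1-O9 form, and these two bonds close the ring. Gone on the right: three double bonds. C3-O9, C8-C6 and C2-C1 each drop to a single bond. C6-C2 rises to a double bond. Now the position of the swapped group, for later: it sits directly on an atom whose bonds change. On the left, C3 is the aldehyde carbon carrying it. On the right, C3 is the ring carbon carrying it, bonded to both C8 and O9.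

What is compared throughout is the electronic reaction energy at B3LYP-D3(BJ)/def2-SVP; lower means further towards the negative; at 1.0 kcal/mol or less apart, two reaction energies are too close to call; one definition serves both members: right-hand side less left-hand side, taken between the separate, relaxed molecules of the two sides; reactants and products keep their gas-phase structures, and the solvent model is applied to these in a single-point calculation.

For the reaction energy in the gas phase the calculation returns -23.1 kcal/mol for the trifluoromethyl member and -15.2 kcal/mol for the methyl member; the two differ by 7.9 kcal/mol, with the trifluoromethyl member the lower.

The trifluoromethyl member's reaction energy in a conductor-like polarizable continuum model of acetonitrile amounts to -20.9 kcal/mol, the methyl member's to -11.3 kcal/mol: the trifluoromethyl member is lower in reaction energy by 9.6 kcal/mol.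

Run the methyl member's reaction forwards and the trifluoromethyl member's backwards, on paper: the energy of that exchange is the methyl member's reaction energy less the trifluoromethyl member's.

On going from the gas phase to the conductor-like model of acetonitrile the reaction energy of the trifluoromethyl member shifts by +2.2 kcal/mol, the one of the methyl member by +3.9 kcal/mol; with its sign, the difference is +7.9 kcal/mol before and +9.6 kcal/mol after the change, 1.7 kcal/mol apart.

For 479 pairs from 470 reactions of the class, the median shift of a reaction energy is 2.1 kcal/mol in size, the median change of a difference 0.6 kcal/mol; eight in ten differences change by 1.3 kcal/mol or less; ranking is possible in the gas phase for 337 pairs: in the conductor-like model of acetonitrile the ranking comes out the same in 318, opposite in 1, too close to call in 18; that count includes this pair.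

Looking ahead to the next pair of this class, no correction is applied: the difference in the gas phase is taken over in the conductor-like model of acetonitrile, and eight times out of ten that misses by 1.3 kcal/mol or less; in 318 of the 337 ranked pairs the lower member stays the same; the 0.6 kcal/mol of a difference compares with 2.1 kcal/mol for a reaction energy on its own: at least double; what is measured is the change of medium, not the error of the continuum model.

Carried over unchanged, this pair's difference would be off by 1.7 kcal/mol, outside the 1.3 kcal/mol allowed; and the trifluoromethyl member keeps the lower reaction energy from the gas phase to the conductor-like model of acetonitrile.

How often such an estimate holds was counted on some computed cases of the class; for further cases it may hold less often.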